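Groups on and next to the reacting atoms, read off the drawing: `[CH:6]#[N+:2][CH2-:7].C[C:1]1=[CH:4]C1>>C[C@@:1]12C[C@@H:4]1[CH2:7][N:2]=[CH:6]2`. The step drawn here, read from left to right, is a 1,3-dipolar cycloaddition of a nitrile ylide to an alkene.

In the ylide `[CH:6]#[N+:2][CH2-:7]`, C6 carries one hydrogen and is triple-bonded to N2, the atom with the formal positive charge; C7 is a methylene end with the formal negative charge, joined to N2. The alkene `C[C:1]1=[CH:4]C1` is a cyclopropene: C1 bears a methyl group, C4 bears one hydrogen, and a ring methylene links the two. Two bonds form: C6-C1 and C7-C4. C1-C4 drops to a single bond, and the triple bond of the ylide is drawn as a carbon-nitrogen double bond in `C[C@:1]12[CH:6]=[N:2][CH2:7][C@H:4]1C2`. That product has a five-membered ring of C1, C4, C7, N2 and C6, fused to the three-membered ring along C1-C4, and C1 is bonded to four carbons.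

A barrier is counted from the separated molecules; one level serves throughout, B3LYP-D3(BJ)/def2-SVP, and the energies are electronic; a solvent model enters by single points alone, on the geometries optimised in the gas phase. For this step the calculation gives a barrier of 2.6 kcal/mol in the gas phase and of 3.6 kcal/mol in a conductor-like polarizable continuum model of toluene, and the shift is +1.0 kcal/mol. In the class as counted, 166 steps, this change of medium moves the barrier by +1.0 kcal/mol in the median; +0.5 kcal/mol to +1.5 kcal/mol covers eight of ten steps; this step belongs to those counted and lies within that span. If a further step of this class is in question, the estimate of the barrier in the conductor-like model of toluene is the value in the gas phase plus 1.0 kcal/mol, in most cases within 0.5 kcal/mol, the farthest that the span runs from its median; the margin speaks of the shift alone and leaves open whether the continuum model is right. Put to this step, the rule gives 2.6 kcal/mol plus 1.0 kcal/mol, or 3.6 kcal/mol: to the tenth the barrier computed in the conductor-like model of toluene; with nothing added the gap would be 1.0 kcal/mol.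

How often such an estimate holds was counted on some computed cases of the class; for further cases it may hold less often.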